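How high is the barrier of the step `CC(=O)[N-:9][N+:4](C)=[CH2:3].C/[CH:8]=[CH:5]\CC#N>>CC(=O)[N:9]1[N:4](C)[CH2:3][C@@H:8](C)[C@H:5]1CC#N`, and how much does that number differ from one level of theory to the next on one set of structures?

In this step C3-C8 forms, N9-C5 forms, C3-N4 drops to a single bond and C8-C5 drops to a single bond. In `[CH2:3]=[N+:4](C)[N-:9]C(C)=O`, N4 carries the formal positive charge and N9 the formal negative charge; N9 also bears the acetyl group, N4 bears a methyl group, and C3 is the methylene end. In `C/[CH:8]=[CH:5]\CC#N`, C8 bears a methyl group and C5 bears a cyanomethyl group. The product is `CC(=O)[N:9]1[C@H:5](CC#N)[C@H:8](C)[CH2:3][N:4]1C`, with a five-membered ring of N9, N4, C3, C8 and C5. The step drawn here, read from left to right, is a 1,3-dipolar cycloaddition of an azomethine imine to an alkene.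

The transition state of this step has the exo shape. The saddle point and the minima on both sides were optimised at B3LYP-D3(BJ)/def2-SVP, and every other level is a single point on those geometries. Three single points stand open. Which way does the barrier shift at each of them, and by how much? What barrier does each level then assign, and what reaction energy?

The setting, unless another is named: electronic energy, B3LYP-D3(BJ)/def2-SVP, the gas phase, with a barrier measured from the separated molecules. Each shift starts from the geometry's own level, and the single points come one at a time. From B3LYP-D3(BJ)/def2-SVP to B3LYP/6-31G(d)//B3LYP-D3(BJ)/def2-SVP the barrier, counted from the separated molecules, rises by 12.1 kcal/mol; both barriers are in electronic energy in the gas phase. The second single point is the next case: from B3LYP-D3(BJ)/def2-SVP to M06-2X/6-311+G(d,p)//B3LYP-D3(BJ)/def2-SVP the barrier, counted from the separated molecules, rises by 4.1 kcal/mol; both barriers are in electronic energy in the gas phase. A third case remains: from B3LYP-D3(BJ)/def2-SVP to ωB97M-V/def2-TZVP//B3LYP-D3(BJ)/def2-SVP the barrier, counted from the separated molecules, rises by 6.3 kcal/mol; both barriers are in electronic energy in the gas phase.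

What are the barriers themselves? In the calculation, the starting figure is a 4.8 kcal/mol barrier at B3LYP-D3(BJ)/def2-SVP in the gas phase, in electronic energy, above the separated molecules. The first single point assigns a 16.9 kcal/mol barrier at B3LYP/6-31G(d)//B3LYP-D3(BJ)/def2-SVP in the gas phase, in electronic energy, above the separated molecules. Next comes an 8.9 kcal/mol barrier at M06-2X/6-311+G(d,p)//B3LYP-D3(BJ)/def2-SVP in the gas phase, in electronic energy, above the separated molecules. The third single point carries an 11.1 kcal/mol barrier at ωB97M-V/def2-TZVP//B3LYP-D3(BJ)/def2-SVP in the gas phase, in electronic energy, above the separated molecules.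

Now the other end of the path: what reaction energy belongs to each level? The optimised structures themselves give the step a -43.5 kcal/mol reaction energy at B3LYP-D3(BJ)/def2-SVP in the gas phase, in electronic energy, between the separate, relaxed molecules of the two sides. For the first single point the figure is a -32.3 kcal/mol reaction energy at B3LYP/6-31G(d)//B3LYP-D3(BJ)/def2-SVP in the gas phase, in electronic energy, between the separate, relaxed molecules of the two sides. Next comes a -45.4 kcal/mol reaction energy at M06-2X/6-311+G(d,p)//B3LYP-D3(BJ)/def2-SVP in the gas phase, in electronic energy, between the separate, relaxed molecules of the two sides. The third single point closes the series with a -45.4 kcal/mol reaction energy at ωB97M-V/def2-TZVP//B3LYP-D3(BJ)/def2-SVP in the gas phase, in electronic energy, between the separate, relaxed molecules of the two sides.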